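Student: When `CC[C:8](C)=[N+:6]=[N-:2]` adds to `[CH:5]#[C:3]Cl`, how does the ring get made along the path, and where does the top of the climb lie?

Tutor: Start with the bonds, named by their atom labels. C8-C5 forms, and N2-C3 forms; these are the two new bonds, and no bond of the drawn reactants breaks outright. Here is the whole reaction with its labels: `CC[C:8](C)=[N+:6]=[N-:2].Cl[C:3]#[CH:5]>>CC[C@@:8]1(C)[N:6]=[N:2][C:3](Cl)=[CH:5]1`. In the diazo compound, C8 carries the ethyl group and the methyl group and is bonded to N6, which bears the formal positive charge. N6 is bonded in turn to the terminal N2, which bears the formal negative charge. In the alkyne, C3 carries the chlorine and C5 carries the hydrogen. The drawing therefore pairs the substituted carbon C8 with the hydrogen-bearing C5, and the terminal nitrogen N2 with the chlorine-bearing C3. Inside the partners the drawn bonds change as well: C8-N6 drops to a single bond, and the triple bond C5-C3 becomes a double bond. The product `CC[C@:8]1(C)[CH:5]=[C:3](Cl)[N:2]=[N:6]1` is a ring of five atoms, made of C8, N6, N2, C3 and C5.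

That leaves several questions open. How far apart do the reacting ends stand where the bond changes start? How high is the barrier? Where on the path does the transition state come? Does the path pause anywhere between the two ends?

Two conventions are needed for what comes next. For the energies, what follows is electronic energy at B3LYP-D3(BJ)/def2-SVP in the gas phase wherever nothing else is named, with each barrier counted from the complex of the two partners. For the bonds, bond orders are Wiberg bond orders in the IAO basis.

Now walk the path from the reactant end, and look at the two gaps that must close, the one between C8 and C5 and the one between N2 and C3. In the computed path, 2% into the stretch of the path in which the bonds change, the electronic energy at B3LYP-D3(BJ)/def2-SVP in the gas phase stands at 6.9 kcal/mol above the complex of the two partners; C8-C5 is 2.59 Å long (bond order 0.06), N2-C3 is 2.68 Å long (0.05).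

Next look for the top. The calculation finds a 12.3 kcal/mol barrier in electronic energy above the complex of the two partners at B3LYP-D3(BJ)/def2-SVP in the gas phase. On the same geometries, the second method returns a 13.5 kcal/mol barrier in electronic energy above the complex of the two partners at ωB97M-V/def2-TZVP//B3LYP-D3(BJ)/def2-SVP in the gas phase. As for its place, the transition state comes at 28% of the stretch of the path in which the bonds change, and judged by how far the bond changes have come, the transition state is early.

What about each new bond taken on its own? For the carbon-carbon contact, C8-C5 is half changed at 44% of the stretch of the path in which the bonds change. For the nitrogen-carbon contact, N2-C3 is half changed at 55% of that stretch. On the question of a pause, the path runs in one stage.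

Finally, move on toward the product end and look again at the same two distances, their bond orders and the energy. There, 74% into the stretch of the path in which the bonds change, the electronic energy at B3LYP-D3(BJ)/def2-SVP in the gas phase stands at 22.2 kcal/mol below the complex of the two partners; C8-C5 is 1.76 Å long (bond order 0.85), N2-C3 is 1.89 Å long (0.72).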